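Cyclopropyl member: `[N-:3]=[N+:5]=[O:2].C1CC1[CH:8]=[CH2:7]>>C1CC1[C@@H:8]1[N:3]=[N:5][O:2][CH2:7]1`. Dimethoxymethyl member: `[N-:3]=[N+:5]=[O:2].COC(OC)[CH:8]=[CH2:7]>>COC(OC)[C@@H:8]1[N:3]=[N:5][O:2][CH2:7]1`. As drawn, from left to right, either reaction is a 1,3-dipolar cycloaddition of nitrous oxide to an alkene.

The cyclopropyl member and the dimethoxymethyl member start from the same dipole: nitrous oxide, a three-atom chain running N3, N5, O2, with N5 in the middle, a formal plus charge on N5 and a formal minus charge on N3. The partner in both is an alkene with one substituent. C7 is the bare methylene end; C8 carries one hydrogen and the substituent. Same bond changes in both: O2-C7 forms and N3-C8 forms, and nothing is drawn as breaking. O2-N5 drops to a single bond, and C7-C8 drops to a single bond. The one change between the two is the group on C8, so it sits directly on an atom that takes a new bond. In the cyclopropyl member, that group is a three-membered carbon ring, attached to C8 through one ring carbon. In the dimethoxymethyl member, it is a single carbon attached to C8 and bearing one hydrogen and two methoxy groups. Each product is a neutral five-membered ring made of C8, N3, N5, O2 and C7, with no formal charges. Its C8 is a stereocentre that still carries the group.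

Both kinds of energy rest on the geometries computed at B3LYP-D3(BJ)/def2-SVP, and the harmonic frequencies are computed there too; a gap is called only where it is larger than 1.0 kcal/mol; the zero of both barriers is the separated molecules; all barriers here come from one level, B3LYP-D3(BJ)/def2-SVP, in the gas phase; to get the zero-point-corrected energy, the harmonic vibrations' zero-point energy is added to the electronic energy. In electronic energy one finds a barrier of 24.8 kcal/mol for the cyclopropyl member and of 22.4 kcal/mol for the dimethoxymethyl member; the dimethoxymethyl member's is the lower by 2.4 kcal/mol. The cyclopropyl member comes to a barrier of 25.9 kcal/mol in the zero-point-corrected energy, the dimethoxymethyl member to one of 23.5 kcal/mol; the gap is 2.4 kcal/mol, and the lower barrier is the dimethoxymethyl member's. The barriers move by +1.1 kcal/mol for the cyclopropyl member and by +1.1 kcal/mol for the dimethoxymethyl member between electronic energy and the zero-point-corrected energy: taken as the dimethoxymethyl member's barrier less the cyclopropyl member's, the gap is -2.4 kcal/mol before the change and after, no move to the tenth. Among 107 counted pairs that 124 reactions of the class form, the same change of the kind of energy moves a barrier by 1.0 kcal/mol in the median and a pair's gap by 0.1 kcal/mol, sizes without sign; eight of ten gaps move by 0.2 kcal/mol or less; counted over the 56 pairs whose gap is called in electronic energy: the same order in the zero-point-corrected energy in 54, the other order in none, too close to call in 2; the count holds this pair too. Where a further pair of the class comes in, the gap in electronic energy stands for the gap in the zero-point-corrected energy, give or take 0.2 kcal/mol in eight cases of ten; a single barrier is another matter: its median move, 1.0 kcal/mol, is at least twice the gap's, 0.1 kcal/mol; these numbers are on the change of the kind of energy alone, not on how true the harmonic treatment is. For this pair the gap's move is 0.0 kcal/mol: within the 0.2 kcal/mol of eight in ten; and the order stands: the lower barrier is the dimethoxymethyl member's in electronic energy and in the zero-point-corrected energy.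

How often such an estimate holds was counted on some computed cases of the class; for further cases it may hold less often.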